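For the step `C[CH:4](CN(N)[C:6](O)=[O:9])[OH:2]>>C[C:4](CN(N)[CH:6](O)[OH:9])=[O:2]`, in which C6-H4 and O9-H2 must form and C4-H4 and O2-H2 must break, what is the barrier by two kinds of calculation, and what is to be allowed for on a next step of its class?

A carbon-hydrogen bond forms, a hydrogen-oxygen bond forms, a carbon-hydrogen bond breaks, a hydrogen-oxygen bond breaks, a carbon-oxygen single bond becomes a double bond and a carbon-oxygen double bond becomes a single bond: this step and the other members of its class, steps that start from one molecule, taken from two public data sets and computed anew, share this pattern of bonds. For the class it counts which bonds change and which of them share an atom, nothing else in the molecule; no member has more than 10 non-hydrogen atoms.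

The reactant is an open chain with a functional group at each reacting end. C4 is a secondary alcohol carbon: it bears a methyl group, a methylene group, H4 and the hydroxyl oxygen O2, which carries H2. The methylene group leads to a nitrogen that also bears an amino group and C6. C6 is the carbon of an acid group: it bears that nitrogen, a hydroxyl group and the doubly bonded O9. Two atoms lie between C4 and C6 along the chain, the methylene carbon and the nitrogen. H4 passes from C4 to C6, and H2 passes from O2 to O9, in the same step. At the saddle point the reacting atoms C4, H4, C6, O9, H2 and O2 form a ring of six atoms. C4-O2 rises to a double bond: C4 is now a ketone carbon. C6-O9 drops to a single bond, and C6 now bears the former H4, the nitrogen and two hydroxyl groups, one of them O9-H2.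

The geometries come from B3LYP-D3(BJ)/def2-SVP; the barriers, electronic energies in the gas phase, count from the minimum at the reactant end of the path. This step's barrier is 59.9 kcal/mol at B3LYP-D3(BJ)/def2-SVP and 62.2 kcal/mol at ωB97M-V/def2-TZVP: it moves by +2.3 kcal/mol. Eight of ten of the 80 steps of its class computed alike show a move between +1.9 kcal/mol and +5.4 kcal/mol, with a median of +3.2 kcal/mol: this step lies inside that span. Add the class's median to a barrier at B3LYP-D3(BJ)/def2-SVP: in eight of ten or more of these steps the sum lay within 2.2 kcal/mol of the barrier at ωB97M-V/def2-TZVP; on a next step of the class allow for as much. Left as it stands, this step's 59.9 kcal/mol at B3LYP-D3(BJ)/def2-SVP lies 2.3 kcal/mol from its barrier at ωB97M-V/def2-TZVP; the class's median added gives a sum of 63.1 kcal/mol, 0.9 kcal/mol away: within the allowance. The 80 steps counted include this step.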